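`C=[CH:8][NH:4]C.N[CH:3]=[O:7]`

A methyl group and a vinyl group sit on N4 of the enamine `C=[CH:8][NH:4]C`, and N4 bears one hydrogen besides; the vinyl group is attached through C8, which bears one hydrogen and a double bond to a terminal methylene carbon. In formamide, `N[CH:3]=[O:7]`, C3 bears one hydrogen and an amino group and is joined to O7 by a double bond, and O7 carries nothing else. The step as drawn is `C=[CH:8][NH:4]C.N[CH:3]=[O:7]>>C=[CH:8][O:7][C@H:3](N)[NH:4]C`. The steps of its class are taken from two public data sets and computed anew: those in which the same pattern of bonds between the same elements forms, breaks and changes in order.

Four bonds are concerned, and all of them lie among the same four atoms. Two bonds form: N4-C3 joins the nitrogen of the enamine to the carbonyl carbon of formamide, and C8-O7 joins the vinyl carbon to the carbonyl oxygen. One bond breaks: N4-C8, the link between the nitrogen and its vinyl group. C3-O7 drops to a single bond. No hydrogen changes its atom in the drawn equation, and the methyl group on N4, the amino group on C3 and the double bond between C8 and the methylene carbon appear on both sides. Neither molecule carries a formal charge as drawn, and none appears in the product. At the saddle point N4, C3, O7 and C8 form a ring of four atoms. New in the product, `C=[CH:8][O:7][C@H:3](N)[NH:4]C`, is an oxygen bridge: O7 links C3 to the vinyl group, and C3 bears four different substituents, namely hydrogen, the amino group, N4 with its methyl group, and O7.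

The geometries come from B3LYP-D3(BJ)/def2-SVP; the barriers, electronic energies in the gas phase, count from the separated molecules. From B3LYP/def2-SVP to B3LYP-D3(BJ)/def2-SVP this step's barrier goes from 67.2 kcal/mol to 62.2 kcal/mol: by -5.0 kcal/mol. The class's own record, 121 steps computed alike: a median move of -5.4 kcal/mol, eight of ten from -7.3 kcal/mol to -4.1 kcal/mol: this step lies inside that span. For a next step of this class computed alike: add the class's median to the barrier at B3LYP/def2-SVP and allow for 1.9 kcal/mol: in eight of ten or more of these steps the sum lay that near the barrier at B3LYP-D3(BJ)/def2-SVP. For this step the sum is 61.8 kcal/mol and the barrier at B3LYP-D3(BJ)/def2-SVP 62.2 kcal/mol: 0.4 kcal/mol apart, within the allowance; with nothing added the two barriers lie 5.0 kcal/mol apart; this step is one of the 121 steps counted.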